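`C=[N:6]/C(O)=[C:1](/C)[C:8](=C)N`

C8-N6 has to be made and C1-C8 has to be broken, in `C=[N:6]/C(O)=[C:1](/C)[C:8](=C)N>>C=[N+:6](/C(O)=[C-:1]/C)[C:8](=C)N`. What changes in this step is this: a carbon-nitrogen bond forms and a carbon-carbon bond breaks; the class of this step holds steps that start from one molecule, taken from two public data sets and computed anew, that share one pattern of such changes with it. Membership goes by the changing bonds and by which of them share an atom, not by what else the molecule bears; the largest member has 10 non-hydrogen atoms.

Reactant first, for my own reference: one open-chain neutral molecule with nine non-hydrogen atoms and no ring. N6 has a double bond to a methylene carbon and a single bond to the carbon that bears the hydroxyl group. That hydroxyl carbon is double-bonded to C1. C1 carries a methyl group, and its remaining bond goes to C8. C8 is an alkene carbon as well: it bears an amino group and a double bond to a second methylene carbon. N6 and C8 are unbonded in the reactant, three bonds apart along the chain, by way of the hydroxyl carbon and C1. In this step, C8 comes off C1 with its amino group and its methylene attached and lands on N6. New in the product: the C8-N6 bond, a formal positive charge on N6, which now has three neighbours, and a formal negative charge on C1, whose two neighbours are the methyl carbon and the hydroxyl carbon.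

Electronic energies in the gas phase, barriers from the minimum at the reactant end of the path; both levels on geometries from B3LYP-D3(BJ)/def2-SVP. -0.4 kcal/mol: by so much this step's barrier moves from M06-2X/def2-TZVP, 85.5 kcal/mol, to ωB97M-V/def2-TZVP, 85.1 kcal/mol. Of its class 297 steps are computed alike: for them that move has a median of -0.6 kcal/mol, and eight of ten lie between -1.4 kcal/mol and +2.3 kcal/mol: this step lies inside that span. A median move of -0.6 kcal/mol is less than the scatter around it: the allowance counts for more than the median; for a next step of this class computed alike, add the class's median to its barrier at M06-2X/def2-TZVP and allow 2.9 kcal/mol either way for the barrier at ωB97M-V/def2-TZVP: eight of ten or more of the counted steps lay inside. With nothing added this step's barriers at M06-2X/def2-TZVP and at ωB97M-V/def2-TZVP lie 0.4 kcal/mol apart; the class's median added gives a sum of 84.9 kcal/mol, 0.2 kcal/mol away: within the allowance. The 297 steps counted include this step.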